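What happens when this ester-bearing pyrone meets this methoxy alkene, and how high is the barrier of the step?

Let us start with the drawing and with what sits on the atoms that react: `COC(=O)[c:1]1c(=O)o[cH:6][cH:2][cH:7]1.CO/[CH:9]=[CH:8]/C>>COC(=O)[C@:1]12C(=O)O[C@H:6]([CH:2]=[CH:7]1)[C@@H:9](OC)[C@@H:8]2C`. The step drawn here, read from left to right, is a Diels-Alder reaction of a 2-pyrone with an alkene.

The pyrone is a six-membered ring of five carbons and one oxygen. C1 carries the methyl ester group and has the lactone carbonyl carbon as one ring neighbour; C7 is its other ring neighbour. C7 and C2 each carry one hydrogen. C6 also carries one hydrogen, and it is bonded directly to the ring oxygen. Between ring carbons, the double bonds lie at C1-C7 and C2-C6.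

In the alkene, C9 bears the methoxy group and one hydrogen, and C8 bears the methyl group and one hydrogen. These two groups stand trans across the double bond C8-C9.

Two bonds form: C1-C8, which joins the ester-bearing carbon to the methyl-bearing carbon, and C6-C9, which joins the carbon next to the ring oxygen to the methoxy-bearing carbon. C8-C9 drops to a single bond, as do C1-C7 and C2-C6, and C7-C2 rises to a double bond.

The product holds a new six-membered carbon ring, C1, C7, C2, C6, C9, C8, bridged from C1 to C6 by the lactone. C1 now bears four carbons, and C6 bears the ring oxygen, C2, C9 and one hydrogen.

Both barriers count from the separated molecules, at B3LYP-D3(BJ)/def2-SVP in the gas phase, with geometries and harmonic frequencies of that level; in this class two molecules meet at the saddle point. At absolute zero the vibrations still hold energy, the zero-point energy; its change up to the saddle point corrects the electronic barrier. This step's barrier: 17.4 kcal/mol in electronic energy, 18.8 kcal/mol with zero-point energy; the correction is +1.4 kcal/mol. In the 180 steps counted for this class the median correction is +1.5 kcal/mol, four in five from +1.3 kcal/mol to +1.7 kcal/mol; this step's correction lies inside that range. A margin of 0.2 kcal/mol around the electronic barrier plus 1.5 kcal/mol took in at least four in five of these steps: keep it for a further step. This step's own sum, 18.9 kcal/mol, misses the computed 18.8 kcal/mol by 0.1 kcal/mol: inside the margin.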